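Look at the reaction on the board: `c1ccc(CC[C@@:3]2([Cl:5])[N:8]=[N:2]2)cc1>>c1ccc(CC[C:3][Cl:5])cc1.[N:8]#[N:2]`. Start with C3. It carries the chlorine Cl5 and a two-carbon chain that ends in a benzene ring, and its other two bonds go to N8 and N2. The reactant holds a three-membered ring. As drawn, from left to right, this step is a loss of dinitrogen from a diazirine to a carbene.

What has to change? Two bonds, C3-N8 and C3-N2, must break, and N8 and N2 leave as dinitrogen. On the right, C3 keeps just the chlorine and the chain. So what do you want to know? How do the two ring bonds stretch, and where between reactant and product does the transition state lie?

Begin with the ring itself. The path opens with a C3-N8 distance of 1.45 Å at the reactant end of the path and a C3-N2 distance of 1.45 Å. And at the top of the path? There you find 1.77 Å for C3-N8 and 2.06 Å for C3-N2 at the transition state.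

Now you need a yardstick for bond change: bond orders are Wiberg bond orders in the IAO basis and charges are IAO charges, at B3LYP-D3(BJ)/def2-SVP. How far has each ring bond come? In the calculation, C3-N8 has covered 34% of the way to its product bond order at the transition state, and C3-N2 has covered 47% of the way to its product bond order. What about N8-N2, drawn double in the ring and triple in dinitrogen? At that point you read a bond order of 2.40 for N8-N2. Does charge move onto C3? Set C3 with a charge of 0.15 e at the reactant end of the path beside C3 with a charge of -0.06 e at the transition state.

Where on the path are you, then? This is a central transition state, and the path has a single stage.

Now for the energy, with its convention: what follows is electronic energy at M06-2X/def2-TZVP on geometries from B3LYP-D3(BJ)/def2-SVP in the gas phase wherever nothing else is named, with each barrier counted from the reactant at its lowest located minimum. How high is the climb? Computed, the step has a barrier of 38.1 kcal/mol in electronic energy above the reactant at its lowest located minimum at M06-2X/def2-TZVP//B3LYP-D3(BJ)/def2-SVP in the gas phase. And where does it end? The step closes with a reaction energy in electronic energy between the separate, relaxed molecules of the two sides at M06-2X/def2-TZVP//B3LYP-D3(BJ)/def2-SVP in the gas phase that comes to 10.4 kcal/mol.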